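A: Start with the ester `C[C:3](=[O:5])[O:9][C@@H:1]([CH2:8]C#N)C(F)(F)F`. C1 carries the trifluoromethyl group and O9 of the ester group. Its neighbour C8 carries the cyano group and H8. O5 is the carbonyl oxygen on C3.

B: What becomes of those atoms? Show me the whole step with its labels.

A: Here it is as drawn: `C[C:3](=[O:5])[O:9][C@H:1](C(F)(F)F)[CH2:8]C#N>>C[C:3]([OH:5])=[O:9].N#C/[CH:8]=[CH:1]\C(F)(F)F`. H8-O5 forms, H8-C8 breaks and C1-O9 breaks. C8-C1 rises to a double bond, O9-C3 rises to a double bond, and C3-O5 drops to a single bond.

B: So one molecule gives two, with H8 passed from carbon to oxygen. What class of step is this?

A: As drawn, from left to right, this step is an ester pyrolysis (syn elimination of an acid from a carboxylic or carbonic ester).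

B: Where was the saddle point located?

A: The saddle point and the minima on both sides were optimised at B3LYP-D3(BJ)/def2-SVP, in the gas phase. At the saddle point the reacting atoms form a ring of six atoms. Every other level is a single point on those optimised structures.

B: Then three things are open. How high is the barrier at the geometry's own level? What is the reaction energy there? And how far do both numbers differ at the other levels?

A: The reference comes first. The setting, unless another is named: electronic energy, B3LYP-D3(BJ)/def2-SVP, the gas phase, with a barrier measured from the reactant at its lowest located minimum. For the climb, the calculation arrives at a 44.9 kcal/mol barrier above the reactant at its lowest located minimum, in electronic energy at B3LYP-D3(BJ)/def2-SVP in the gas phase. Between the two sides stands a reaction energy that comes to 22.2 kcal/mol between the separate, relaxed molecules of the two sides, in electronic energy at B3LYP-D3(BJ)/def2-SVP in the gas phase.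

B: Which level comes next, with the basis set unchanged?

A: This single point yields a 45.5 kcal/mol barrier above the reactant at its lowest located minimum, in electronic energy at B3LYP/def2-SVP//B3LYP-D3(BJ)/def2-SVP in the gas phase. For the two sides it has a reaction energy that comes to 17.7 kcal/mol between the separate, relaxed molecules of the two sides, in electronic energy at B3LYP/def2-SVP//B3LYP-D3(BJ)/def2-SVP in the gas phase. With B3LYP-D3(BJ)/def2-SVP as the reference, B3LYP/def2-SVP//B3LYP-D3(BJ)/def2-SVP moves the barrier, counted from the reactant at its lowest located minimum, by no more than 0.6 kcal/mol, in electronic energy in the gas phase: the two values count as about the same.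

B: Now change the basis set.

A: The next single point carries a 48.0 kcal/mol barrier above the reactant at its lowest located minimum, in electronic energy at B3LYP-D3(BJ)/6-31G(d)//B3LYP-D3(BJ)/def2-SVP in the gas phase. Its two sides are set apart by a reaction energy that comes to 24.5 kcal/mol between the separate, relaxed molecules of the two sides, in electronic energy at B3LYP-D3(BJ)/6-31G(d)//B3LYP-D3(BJ)/def2-SVP in the gas phase. With B3LYP-D3(BJ)/def2-SVP as the reference, B3LYP-D3(BJ)/6-31G(d)//B3LYP-D3(BJ)/def2-SVP gives a barrier, counted from the reactant at its lowest located minimum, that is 3.1 kcal/mol higher, in electronic energy in the gas phase.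

B: And the two remaining levels, each with a functional and basis set of its own?

A: Take them one at a time. The saddle point here carries a 48.9 kcal/mol barrier above the reactant at its lowest located minimum, in electronic energy at ωB97M-V/def2-TZVP//B3LYP-D3(BJ)/def2-SVP in the gas phase. For the two sides we have a reaction energy that comes to 20.9 kcal/mol between the separate, relaxed molecules of the two sides, in electronic energy at ωB97M-V/def2-TZVP//B3LYP-D3(BJ)/def2-SVP in the gas phase. With B3LYP-D3(BJ)/def2-SVP as the reference, ωB97M-V/def2-TZVP//B3LYP-D3(BJ)/def2-SVP gives a barrier, counted from the reactant at its lowest located minimum, that is 4.0 kcal/mol higher, in electronic energy in the gas phase.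

B: And the last one?

A: That single point comes out with a 49.3 kcal/mol barrier above the reactant at its lowest located minimum, in electronic energy at ωB97X-D/6-311+G(d,p)//B3LYP-D3(BJ)/def2-SVP in the gas phase. Its two sides show a reaction energy that comes to 20.0 kcal/mol between the separate, relaxed molecules of the two sides, in electronic energy at ωB97X-D/6-311+G(d,p)//B3LYP-D3(BJ)/def2-SVP in the gas phase. With B3LYP-D3(BJ)/def2-SVP as the reference, ωB97X-D/6-311+G(d,p)//B3LYP-D3(BJ)/def2-SVP gives a barrier, counted from the reactant at its lowest located minimum, that is 4.4 kcal/mol higher, in electronic energy in the gas phase.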